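`FC(F)(F)/[C:7]([CH:1]=[CH2:3])=[CH:9]\CCC/[CH:8]=[CH:4]/Cl`

Two bonds have to be made: C3-C4 and C9-C8. None has to break. I write the step down so that I can read the atoms off it: `FC(F)(F)/[C:7]([CH:1]=[CH2:3])=[CH:9]\CCC/[CH:8]=[CH:4]/Cl>>FC(F)(F)[C:7]1=[CH:1][CH2:3][C@H:4](Cl)[C@H:8]2CCC[C@H:9]12`. As drawn, from left to right, this step is an intramolecular Diels-Alder reaction.

Now the atoms, one at a time. C3 is a terminal methylene carbon, double-bonded to C1. C1 is joined to C7. C7 carries the trifluoromethyl group and is double-bonded to C9. So C3, C1, C7 and C9 make one unbroken chain of four carbons with two double bonds in it. C8 is double-bonded to C4, and C4 carries the chlorine. Three methylene groups link C9 to C8, so both partners of the new bonds belong to one molecule. C3 bonds to C4, the carbon with the chlorine. C9 bonds to C8, the carbon at the end of the tether.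

Next, the drawn bonds around them. C1-C7 rises to a double bond. C3-C1 drops to a single bond. C7-C9 drops to a single bond. C4-C8 drops to a single bond. The trifluoromethyl group stays on C7, and the chlorine stays on C4. The product as drawn has a six-membered ring fused to a five-membered ring.

The drawing ends there. I now need the calculation, and I fix its terms once. The setting, unless another is named: electronic energy, B3LYP-D3(BJ)/def2-SVP, the gas phase, with a barrier measured from the minimum at the reactant end of the path. By bond order is meant the Wiberg bond order in the IAO basis.

I watch the pairs C3 and C4, C9 and C8. At 26% of the stretch of the path in which the bonds change, the electronic energy at B3LYP-D3(BJ)/def2-SVP in the gas phase is 18.5 kcal/mol above the minimum at the reactant end of the path, with C3-C4 at 2.52 Å (bond order 0.14), C9-C8 at 2.37 Å (0.17).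

Where does the transition state lie? The transition state is reached at 44% of the stretch of the path in which the bonds change.

How high is it? The calculation gives a barrier that comes to 21.7 kcal/mol in electronic energy above the minimum at the reactant end of the path at B3LYP-D3(BJ)/def2-SVP in the gas phase. Beside it stands a barrier that comes to 25.3 kcal/mol in electronic energy above the minimum at the reactant end of the path at ωB97M-V/def2-TZVP//B3LYP-D3(BJ)/def2-SVP in the gas phase. At the saddle point the ring fusion is trans.

How far have the bond changes come there? Judged by how far the bond changes have come at the transition state, 35% on average (under 40% early, over 60% late), the transition state is early; the per cent of the stretch says where it lies on the way, which is another measure.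

Do the two new bonds change together or one after the other? Along the path C9-C8 and C3-C4 change together. Along the path the bonds change in one stage.

I look at C3-C4 and C9-C8 once more. At 97% of the stretch of the path in which the bonds change, the electronic energy at B3LYP-D3(BJ)/def2-SVP in the gas phase is 20.4 kcal/mol below the minimum at the reactant end of the path, with C3-C4 at 1.70 Å (bond order 0.94), C9-C8 at 1.66 Å (0.91). From the point at 97% of that stretch the energy has 19.5 kcal/mol yet to fall to the minimum at the product end of the path. The step carries a -39.9 kcal/mol reaction energy in electronic energy between the minima at the two ends of the path at B3LYP-D3(BJ)/def2-SVP in the gas phase.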